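Which groups sit at the reacting atoms of `COC[NH2+:6][BH3-:3].CCC[N:9]=[CH2:4]>>COC[NH:6][BH2:3].CCC[NH:9][CH3:4]`? N6 carries a methoxymethyl group, H6 and a further hydrogen, and it is bonded to B3; it bears a formal positive charge. B3 carries H3 and two further hydrogens, and it bears a formal negative charge. In the other molecule, N9 carries a propyl group and is double-bonded to C4, a methylene end.

The step drawn here, read from left to right, is a transfer of two hydrogens from an amine borane to an imine.

Which bonds change, and between which atoms? On the nitrogen side, H6-N6 breaks and H6-N9 forms. On the boron side, B3-H3 breaks and H3-C4 forms. C4-N9 drops to a single bond.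

What is new in the products? In `CCC[NH:9][CH3:4]`, N9 bears the former H6 and C4 bears the former H3, which makes C4 a methyl group. In `COC[NH:6][BH2:3]`, the formal charges on N6 and B3 are gone; N6 bears one hydrogen and B3 bears two.

Gas phase, electronic energies, barriers from the separated molecules; the geometries come from B3LYP-D3(BJ)/def2-SVP.

From M06-2X/def2-TZVP to ωB97M-V/def2-TZVP this step's barrier goes from 10.7 kcal/mol to 12.4 kcal/mol: by +1.7 kcal/mol. In its class 122 steps are computed alike, median move +1.6 kcal/mol; between +0.9 kcal/mol and +2.1 kcal/mol fall eight of ten moves: this step lies inside that span. For a next step of this class computed alike, add the class's median to its barrier at M06-2X/def2-TZVP and allow 0.7 kcal/mol either way for the barrier at ωB97M-V/def2-TZVP: the sum lay that near in eight of ten or more of the steps counted. With no median added, this step's two barriers, 10.7 kcal/mol and 12.4 kcal/mol, are 1.7 kcal/mol apart; with the median added the sum reads 12.3 kcal/mol and misses by 0.1 kcal/mol: within the allowance. The 122 steps counted do not include this step.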